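What does the step `C[C:5]1(C)[CH:4]=[CH:2][CH:7]=[C:1](c2ccncc2)[S:8]1>>C[C:5](C)=[CH:4]/[CH:2]=[CH:7]\[C:1](c1ccncc1)=[S:8]` do to its bonds, and where does this step stand in its class?

C5 carries two methyl groups beside its bonds to S8 and C4, and it holds no hydrogen. C1 carries a pyridine ring, joined through the ring carbon para to the pyridine nitrogen, beside its bonds to S8 and C7. The three carbons between them, C4, C2 and C7, each carry one hydrogen.

The step drawn here, read from left to right, is a six-electron ring opening of a 2H-thiopyran, in which the bond from sulfur to the saturated ring carbon breaks, to an open-chain thiocarbonyl compound with a cis middle double bond.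

The reactant is a six-membered ring of one sulfur atom and five carbon atoms. Its sequence is S8, C5, C4, C2, C7, C1 and back to S8, with C4-C2 and C7-C1 drawn as double bonds and the remaining bonds of this ring drawn single. The product is an open chain with S8 at one end and C5, bearing its methyl groups, at the other. S8-C5 is gone, and C1 is the one neighbour of S8. S8-C1 rises to a double bond, the thiocarbonyl group, and C7-C1 drops to a single bond. C2-C7 rises to a double bond, the cis one. C4-C2 drops to a single bond, and C5-C4 rises to a double bond.

Only the level of the energy changes: the geometries are those of B3LYP-D3(BJ)/def2-SVP; electronic energies in the gas phase are used throughout; by reaction energy is meant the difference between the reactant and the product, each at its lowest located minimum. This step's reaction energy reads 12.8 kcal/mol at B3LYP-D3(BJ)/def2-SVP and 19.4 kcal/mol at ωB97M-V/def2-TZVP, a shift of +6.6 kcal/mol. In this class, with 290 steps counted, the median shift is +5.6 kcal/mol, with eight of ten between +3.8 kcal/mol and +7.0 kcal/mol; this step, one of those counted, lies inside that span. With a further step of this class in hand, the estimate of the reaction energy at ωB97M-V/def2-TZVP is the value at B3LYP-D3(BJ)/def2-SVP plus 5.6 kcal/mol, with a margin of 1.8 kcal/mol (how far the span above reaches from its median); what the margin covers is the shift's spread among the counted steps, not the error of either level. For this step the rule yields 12.8 kcal/mol plus 5.6 kcal/mol, that is 18.4 kcal/mol; the value computed at ωB97M-V/def2-TZVP is 19.4 kcal/mol, a gap of 1.0 kcal/mol, inside the margin.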